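`C/[N+:1]([CH2-:7])=[CH:8]/C.C[C:3](CC#N)=[CH2:6]`

Two dipoles stand side by side on the board, and one group separates them: the group on C8. The methyl member starts from `[CH2-]/[N+](C)=C\C`, with a methyl group on that carbon; the vinyl member starts from `C=C/C=[N+](\[CH2-])C`, with a vinyl group in that place. Both meet the same alkene, `C=C(C)CC#N`. We draw the methyl reaction with its reacting atoms labelled: `C/[N+:1]([CH2-:7])=[CH:8]/C.C[C:3](CC#N)=[CH2:6]>>C[N:1]1[CH2:7][CH2:6][C@@:3](C)(CC#N)[C@H:8]1C`. The vinyl reaction ends at `C=C[C@H:8]1[N:1](C)[CH2:7][CH2:6][C@@:3]1(C)CC#N`, with its vinyl group still attached to C8.

Let us read the bonds off the drawing. C8 is one end of the dipole and C7, the methylene end, is the other, with N1 between them carrying the positive formal charge. On the alkene, C3 holds a methyl group and the cyanomethyl arm, and C6 is the terminal methylene. C8-C3 forms, C7-C6 forms, and C3-C6 and N1-C8 each drop to a single bond. The new ring has five members: N1, C7, C6, C3 and C8. Our change sits on an atom that gains a bond.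

What does the swap do to the barrier? At the transition state, what happens at C8-C3, the bond on the changed carbon, and what happens at C7-C6, at the other end of the dipole? How evenly do the two bonds form, and where does each reaction end?

Unless something else is named, barriers are counted from the separated molecules and given in electronic energy, in the gas phase, at ωB97M-V/def2-TZVP//B3LYP-D3(BJ)/def2-SVP. Turning to the barrier, going from the vinyl member to the methyl member raises the barrier in electronic energy above the separated molecules at ωB97M-V/def2-TZVP//B3LYP-D3(BJ)/def2-SVP in the gas phase by 1.2 kcal/mol, from 0.9 kcal/mol to 2.1 kcal/mol.

Next we look into each transition state, and each has the endo shape in the calculation, with the methyl group of the alkene as the reference. Bond orders are Wiberg bond orders in the IAO basis, at B3LYP-D3(BJ)/def2-SVP. Looking at the two together, the transition state is early in both members.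

We start at the carbon that carries the changed group. The share of its change in bond order that C8-C3 has made at the transition state of the methyl member, 26%, is larger than that at the transition state of the vinyl member, 19%. Then we walk round to the other end of the dipole, where C6 meets C7. The share of its change in bond order that C7-C6 has made at the transition state of the vinyl member, 36%, is larger than that at the transition state of the methyl member, 28%. Inside the methyl member, C7-C6 and C8-C3 are about equally far along at the transition state of the methyl member.

What of the two bonds as a pair? The mean share of their change in bond order that the two forming bonds have made at the transition state of the vinyl member, 27%, and that at the transition state of the methyl member, 27%, are about the same. How evenly is the bonding shared between them? The synchronicity at the transition state of the methyl member, 0.95, is larger than that at the transition state of the vinyl member, 0.69.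

Now we go on to the end of each step, the ring of `C[C@H]1N(C)CC[C@@]1(C)CC#N` on the methyl side and its vinyl counterpart. The reaction energy in electronic energy between the separate, relaxed molecules of the two sides at ωB97M-V/def2-TZVP//B3LYP-D3(BJ)/def2-SVP in the gas phase for the methyl member, -71.9 kcal/mol, is lower than that for the vinyl member, -69.2 kcal/mol.

One more look at the barriers closes the board: the barrier in electronic energy above the separated molecules at B3LYP-D3(BJ)/def2-SVP in the gas phase for the vinyl member, -3.7 kcal/mol, is lower than that for the methyl member, -1.7 kcal/mol.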